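`C=CC[N+:8](=[CH2:9])[O-:1].C[C:6]([N+](=O)[O-])=[CH2:5]>>C=CC[N:8]1[CH2:9][CH2:5][C@:6](C)([N+](=O)[O-])[O:1]1`

`CC[N+:8](=[CH2:9])[O-:1].C[C:6]([N+](=O)[O-])=[CH2:5]>>CC[N:8]1[CH2:9][CH2:5][C@@:6](C)([N+](=O)[O-])[O:1]1`

The pair shown is made of two reactions of a single class: from left to right as drawn, a 1,3-dipolar cycloaddition of a nitrone to an alkene each time.

The allyl member and the ethyl member share one reactant, an alkene whose C5 is a methylene end and whose C6 carries a methyl group and a nitro group. The other reactant on the left-hand side of each reaction is a nitrone: N8 is bonded to O1 and doubly bonded to the methylene carbon C9, with a formal positive charge on N8 and a formal negative charge on O1. The right-hand side of each reaction is a single molecule with a saturated ring of five atoms: N8, C9, C5, C6 and O1. Two bonds are new on the right-hand side, C9-C5 and O1-C6, and they join the two reactants. Two double bonds of the left-hand side are gone: C9-N8 drops to a single bond, and C5-C6 drops to a single bond. N8 and O1 carry no formal charge in the ring. The one group changed from member to member is the group on N8: an allyl group in the allyl member, an ethyl group in the ethyl member. On the left-hand side it sits directly on the nitrone nitrogen N8, an atom whose bond to C9 changes. On the right-hand side it sits on that same atom, now the ring nitrogen between C9 and O1. The carbon-carbon double bond of the allyl group lies further off, one methylene carbon away from N8.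

The four reaction energies are electronic energies, computed for the gas phase; the structures of reactants and products were optimised once, at B3LYP-D3(BJ)/def2-SVP, and both levels use them; one definition serves both members: right-hand side less left-hand side, taken between the separate, relaxed molecules of the two sides; a difference of 1.0 kcal/mol or less is too close to call; above that, the lower reaction energy is the more negative or less positive one.

At B3LYP-D3(BJ)/def2-SVP the reaction energy of the allyl member is -37.4 kcal/mol and that of the ethyl member -36.0 kcal/mol: a difference of 1.4 kcal/mol, and the allyl member lies lower.

The allyl member has a reaction energy of -40.9 kcal/mol at ωB97M-V/def2-TZVP, the ethyl member one of -39.6 kcal/mol: the allyl member is lower in reaction energy by 1.3 kcal/mol.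

The difference, the ethyl member's reaction energy less the allyl member's, is what a formal exchange would cost or give: the ethyl member's reaction forwards together with the allyl member's backwards.

Putting ωB97M-V/def2-TZVP in place of B3LYP-D3(BJ)/def2-SVP shifts the allyl member's reaction energy by -3.5 kcal/mol and the ethyl member's by -3.6 kcal/mol; that takes the difference from +1.4 kcal/mol to +1.3 kcal/mol: a change of 0.1 kcal/mol.

For this class the count runs over 278 pairs, which draw on 342 reactions: 0.8 kcal/mol is the median size of a difference's change, 3.6 kcal/mol that of a reaction energy's shift; in eight pairs out of ten the change is 1.7 kcal/mol or less; a lower member is named at B3LYP-D3(BJ)/def2-SVP in 191 pairs; at ωB97M-V/def2-TZVP that member stays lower in 161, gives way in 1, and the call is too close in 29; this pair is part of that count.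

Looking ahead to the next pair of this class, estimate the difference at ωB97M-V/def2-TZVP by the one at B3LYP-D3(BJ)/def2-SVP; eight times out of ten the two lie within 1.7 kcal/mol; the ranking is kept in 161 of 191 ranked pairs; the 0.8 kcal/mol of a difference compares with 3.6 kcal/mol for a reaction energy on its own: at least double; what is measured is the change of level, not the error of either level.

Held against that rule, this pair's difference changes by 0.1 kcal/mol, within the rule's 1.7 kcal/mol; at B3LYP-D3(BJ)/def2-SVP as at ωB97M-V/def2-TZVP, the lower reaction energy belongs to the allyl member.

How often such an estimate holds was counted on some computed cases of the class; for further cases it may hold less often.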